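The forecaster could see the two structures, the bonds that change, the level and the medium, and it could see no number of the calculation. The reaction as drawn is `C[CH3:6].[H]/N=[CH:4]\[NH2:7]>>[H]/N=[CH:4]\[CH2:6]C.[NH3:7]`. Partner A is `C[CH3:6]`, which bears H6 and C6, and partner B is `[H]/N=[CH:4]\[NH2:7]`, which bears C4 and N7. C4 carries N7 by a single bond and a second nitrogen by a double bond. Two bonds form, C6-C4 and H6-N7, and two break, C6-H6 and N7-C4. H6 goes over to N7 in `N`, and C6 ends up bonded to C4 in `[H]/N=C\CC`. The reacting atoms form a ring of four atoms at the transition state.

The forecaster reasoned that nothing in these molecules was polar enough to make a stepwise ionic path easy. It reasoned that the hydrogen would have to migrate across the ring while the carbon-carbon bond closed. The forecaster judged this kind of four-center transfer to be orbitally awkward. It thought that C6 had no lone pair or pi system to help. It expected the already trigonal C4 to form its new bond against the existing pi system while the amino group departed. The forecaster expected these obstacles to show in the barrier. The forecaster concluded that the bonds made would roughly balance the bonds lost. It reasoned that the transition state should then sit near the middle of the path. It expected C6-H6 to be stretched beyond its normal length at the transition state. It expected N7-C4 to be stretched as well, but still unbroken. The forecaster guessed a value for the barrier and a value for each of these two lengths.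

Now to the calculation. The frontier orbitals of the separate molecules come first. Across the pair, the gap from the HOMO of partner A to the LUMO of partner B at B3LYP-D3(BJ)/def2-SVP, 10.3 eV, is larger than the gap from the HOMO of partner B to the LUMO of partner A at B3LYP-D3(BJ)/def2-SVP, 8.3 eV. The saddle point has a single imaginary frequency of 1219i cm-1, and the path runs in one stage. In that mode, C6-H6 makes up 75% of the stretching of the four forming and breaking bonds in the imaginary mode, and H6-N7 makes up 23% of the stretching of the four forming and breaking bonds in the imaginary mode.

For the height of the climb, unless something else is named, an energy here is an electronic energy at M06-2X/def2-TZVP on geometries from B3LYP-D3(BJ)/def2-SVP in the gas phase, and a barrier is counted from the separated molecules. On the geometries optimised at B3LYP-D3(BJ)/def2-SVP, the saddle point's and those of the minima on both sides, the barrier in electronic energy above the separated molecules in the gas phase comes to 85.0 kcal/mol at B3LYP-D3(BJ)/def2-SVP, 88.9 kcal/mol at ωB97M-V/def2-TZVP and 88.5 kcal/mol at M06-2X/def2-TZVP. The blind forecast of 78.0 kcal/mol for the barrier in electronic energy above the separated molecules at M06-2X/def2-TZVP//B3LYP-D3(BJ)/def2-SVP in the gas phase was 10.5 kcal/mol too low. The next question is what the shape of the saddle point costs: the electronic distortion energy of partner A at B3LYP-D3(BJ)/def2-SVP in the gas phase, 64.1 kcal/mol, is larger than that of partner B, 23.2 kcal/mol. Between those two distorted partners, the calculation finds an electronic interaction energy of -2.4 kcal/mol between the two distorted partners at the transition state at B3LYP-D3(BJ)/def2-SVP in the gas phase.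

The geometry comes next, bond by bond. The carbon-hydrogen bond that breaks starts with C6-H6 at 1.10 Å at the reactant end of the path and reaches C6-H6 at 1.69 Å at the transition state. The forecast of 1.45 Å for C6-H6 was 0.24 Å too short. The carbon-nitrogen bond that breaks starts with N7-C4 at 1.37 Å at the reactant end of the path and reaches N7-C4 at 1.55 Å at the transition state. The forecast of 1.95 Å for N7-C4 was 0.40 Å too long. The forming bonds show C6-C4 at 2.20 Å and H6-N7 at 1.13 Å. The optimised product has C6-C4 at 1.50 Å at the product end of the path and H6-N7 at 1.02 Å.

For the electrons, charges are IAO charges and bond orders are Wiberg bond orders in the IAO basis, at B3LYP-D3(BJ)/def2-SVP. Partner A has taken up 0.08 e of charge at the transition state, and partner B has given up 0.08 e of charge at the transition state. Atom by atom, the calculation has H6 with a charge of 0.11 e at the reactant end of the path and H6 with a charge of 0.29 e at the transition state. The carbon that loses H6 has C6 with a charge of -0.37 e at the reactant end of the path and C6 with a charge of -0.53 e at the transition state. The bond order of N7-C4 at the transition state, 0.81, is larger than that of C6-H6, 0.19, and the bond order of C6-C4 at the transition state, 0.36, is smaller than that of H6-N7, 0.63. C6-H6 has made 80% of its change in bond order at the transition state, and H6-N7 has made 67% of its change in bond order. C6-C4 has made 35% of its change in bond order, and N7-C4 has made 31% of its change in bond order. Along the path C6-H6 and H6-N7 change together, and along the path N7-C4 lags behind C6-H6. On average the four forming and breaking bonds stand at 53% of their change in bond order at the transition state, with a synchronicity of 0.75 at the transition state. The blind forecast that the transition state would be central holds: this is a central transition state.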